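The case starts from two small molecules, and what sits on their reacting atoms can be read directly from the drawing. In `c1ccc([C:8]#[N+:9][S-:2])cc1` the phenyl ring is attached at C8, C8 is triple-bonded to N9, and N9 carries S2 at the end of the chain, with the formal positive charge on N9 and the formal negative charge on S2. One terminus of this unit is thus a carbon bearing an aryl group, the other a bare sulfur. In `Clc1cccc([CH:5]=[CH2:3])c1` the alkene carbon C5 bears one hydrogen and a meta-chlorophenyl ring, while C3 is an unsubstituted methylene end. Each molecule therefore offers two distinct ends, and the ring can close in two orientations.

The substituted carbon at sulfur path is drawn as `c1ccc([C:8]#[N+:9][S-:2])cc1.Clc1cccc([CH:5]=[CH2:3])c1>>Clc1cccc([C@@H:5]2[S:2][N:9]=[C:8](c3ccccc3)[CH2:3]2)c1`: C8-C3 and S2-C5 form. The substituted carbon at carbon path is drawn as `c1ccc([C:8]#[N+:9][S-:2])cc1.Clc1cccc([CH:5]=[CH2:3])c1>>Clc1cccc([C@@H:5]2[C:8](c3ccccc3)=[N:9][S:2][CH2:3]2)c1`: C8-C5 and S2-C3 form. The drawn products, `Clc1cccc([C@H:5]2[CH2:3][C:8](c3ccccc3)=[N:9][S:2]2)c1` and `Clc1cccc([C@H:5]2[CH2:3][S:2][N:9]=[C:8]2c2ccccc2)c1`, each hold a five-membered ring of one sulfur, one nitrogen and three carbons. In the one, the carbon with the chlorophenyl ring is bonded to sulfur; in the other, it is bonded to the carbon that holds the phenyl ring. On each path C3-C5 drops to a single bond, and C8-N9 is drawn triple in the reactant and double in the product.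

Three things are open. How far have the new bonds come at each transition state? How high is each barrier? And what distinguishes the two transition states in the charges on the reacting atoms?

For the bonds and charges, charges are IAO charges and bond orders are Wiberg bond orders in the IAO basis, at B3LYP-D3(BJ)/def2-SVP. C8-C3 has covered 30% of the way to its product bond order at the transition state of the substituted carbon at sulfur path, and S2-C5 has covered 21% of the way to its product bond order. Turning to the other orientation, C8-C5 has covered 29% of the way to its product bond order at the transition state of the substituted carbon at carbon path, and S2-C3 has covered 39% of the way to its product bond order. As for position along the path, the transition state is early in both paths.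

The question of height comes next, and it needs a convention: the level is ωB97M-V/def2-TZVP//B3LYP-D3(BJ)/def2-SVP in the gas phase, the energies are given in electronic energy and a barrier is counted from the separated molecules, unless something else is named. In the calculation, going from the substituted carbon at sulfur path to the substituted carbon at carbon path lowers the barrier in electronic energy above the separated molecules at ωB97M-V/def2-TZVP//B3LYP-D3(BJ)/def2-SVP in the gas phase by 2.9 kcal/mol, from 7.7 kcal/mol to 4.8 kcal/mol. Between the two orientations, the substituted carbon at carbon path is favoured over the substituted carbon at sulfur path, of the paths computed.

The two ring products pose a separate question: how do they compare in energy? The reaction energy in electronic energy between the separate, relaxed molecules of the two sides at ωB97M-V/def2-TZVP//B3LYP-D3(BJ)/def2-SVP in the gas phase on the substituted carbon at sulfur path, -50.7 kcal/mol, and that on the substituted carbon at carbon path, -51.0 kcal/mol, are about the same.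

The remaining question returns to the transition states and to the atoms that make the new bonds. For the carbon of the phenyl-bearing terminus, the charge on C8 at the transition state of the substituted carbon at sulfur path, 0.10 e, is more negative than that at the transition state of the substituted carbon at carbon path, 0.13 e. For the sulfur terminus, the charge on S2 at the transition state of the substituted carbon at carbon path, 0.06 e, is more positive than that at the transition state of the substituted carbon at sulfur path, 0.03 e. On the alkene side, the calculation has C3 with a charge of -0.31 e at the transition state of the substituted carbon at sulfur path beside C5 with a charge of -0.12 e. The rival transition state has C5 with a charge of -0.17 e at the transition state of the substituted carbon at carbon path beside C3 with a charge of -0.28 e.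

A final comparison returns to the barriers: the barrier in electronic energy above the separated molecules at B3LYP-D3(BJ)/def2-SVP in the gas phase on the substituted carbon at carbon path, 1.3 kcal/mol, is lower than that on the substituted carbon at sulfur path, 2.5 kcal/mol.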